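We put the whole molecule on the board first: `[O:4]=[C:3](/[C:6](=[C:1](/c1ccccc1)C1[C@@H]2C[C@@H](CC2)C=1C)c1ccccc1)[N:5]1[CH2:7]CC[CH2:2]1`. We start at the methyl group on the bridged bicyclic ring, cross that ring's alkene to the carbon carrying the chain, and step onto C1, which holds a phenyl group. C1 is doubly bonded to C6, which holds a phenyl group of its own and the carbonyl carbon C3. C3 bears O4 and N5, and N5 closes a pyrrolidine ring through its methylenes C2 and C7. The moving part is C3-N5. What happens here is a rotation about the bond from carbon to nitrogen in a tertiary amide. We mark that bond in red on the board. Both geometries and energies were taken from a neural network potential named OrbMol v2.

The forecast came first, and it was blind: the forecaster had the drawing, the type of step and a note on the start, and no number. The forecaster reasoned that the nitrogen lone pair was shared with the carbonyl, that turning C3-N5 broke this overlap, and that the saddle would carry a pyramidal N5 with its lone pair roughly perpendicular to the carbonyl pi system. The pyrrolidine ring, tying C2 and C7 together, seemed to make a slightly better donor than an open dialkyl amide, which pushed the barrier up a little. Against that, the forecaster judged that the crowded alkene twisted well out of the amide plane and competed little, while the ring methylene on the side away from O4 pressed against C6 and its phenyl group, a strain partly relieved on twisting that took a few units off the barrier. With nothing around the gas-phase molecule to stabilise the polar planar form, the barrier also looked modest, and the end states looked nearly equal, the ring being symmetric and only remote chirality supposedly differing, though that last point was mistaken, as the turn leaves every stereocentre unchanged. At the saddle, the forecaster pictured the axis losing its double-bond character and stretching to about a single-bond length.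

Now we turn to the calculation. OrbMol v2 was fitted to ωB97M-V in def2-TZVPD. We begin by labelling the ends of the turn. The side of O4 is held by C7 at the outset and by C2 at the finish. The measure is gas-phase electronic energy, from the starting minimum, if nothing else is said. We read off a climb of 19.1 kcal/mol in electronic energy to the saddle point and a free energy barrier of 19.1 kcal/mol at 298 K and one atmosphere (low modes after Grimme). The path began from a single starting conformer. The guess for the barrier in electronic energy, 14.5 kcal/mol, turned out 4.6 kcal/mol too low. End minus start is 0.8 kcal/mol in electronic energy, too little to call one the lower. In free energy at 298 K the end lies at 0.7 kcal/mol against the start.

Next we watch the red bond itself. At the outset C3-N5 is 1.35 Å, at the top 1.44 Å, at the finish 1.35 Å. For the axis at the transition state the guess, 1.44 Å, equals what was computed. We then follow the ring methylenes around it. The torsion O4-C3-N5-C2 is about 180° at the outset, 57° at the top and about 0° at the finish. The dihedral angle O4-C3-N5-C7 reads -60° at the top, against about 0° at the outset and about -175° at the finish. At the top both groups on N5 lean toward O4, one on each face of the carbonyl plane. At the top the angle sum at N5 comes to about 330°; it is 360° at the outset and 360° at the finish. We finish with the acyl end of the amide. C3-O4 is 1.22 Å at the outset, 1.21 Å at the top and 1.23 Å at the finish. C3-C6 runs from 1.51 Å through 1.50 Å at the top to 1.51 Å. The departure from flat about C6-C3 reads about 45° at the top, against about 60° at the outset and about 65° at the finish. Just one of the two ways over the top was computed.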